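Which number should I quote as the barrier of this step?

Take the drawing: `CC(C)(C)[C:9]1=[CH:4][C@H:11]2[N:7]=[N:10][C@:1]1(C)[N:5]=[N:6]2>>CC(C)(C)[c:9]1[c:1](C)[n:10][n:7][cH:11][cH:4]1.[N:6]#[N:5]`. C1 carries a methyl group and C11 carries a hydrogen. The tert-butyl group stands on C9, the ring neighbour of C1. The bonds that break are C1-N5 and N6-C11, and N5 and N6 leave as dinitrogen. The six atoms C1, C9, C4, C11, N7 and N10 stay behind as a six-membered ring. The step drawn here, read from left to right, is a retro-Diels-Alder loss of dinitrogen from the bicyclic adduct of an azine and an alkyne.

Before any number, consider what one would expect from the structures alone. The forecaster reasoned that dinitrogen is the best possible leaving fragment. It judged the N5-N6 bridge to be a weak, high-energy unit. The forecaster thought that the ring left behind should stabilise the transition state as it forms. That should make the climb an easy one. It expected three driving forces to add up: the triple bond of dinitrogen, the opening of the bicycle and the new conjugated ring. Together they should make the step release a great deal of energy.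

Now for the numbers. Unless something else is named, barriers are counted from the reactant at its lowest located minimum and given in electronic energy, in the gas phase, at ωB97M-V/def2-TZVP//B3LYP-D3(BJ)/def2-SVP. The calculation finds a 1.9 kcal/mol barrier above the reactant at its lowest located minimum, in electronic energy at ωB97M-V/def2-TZVP//B3LYP-D3(BJ)/def2-SVP in the gas phase. The blind forecast of 9.0 kcal/mol for the barrier in electronic energy above the reactant at its lowest located minimum at ωB97M-V/def2-TZVP//B3LYP-D3(BJ)/def2-SVP in the gas phase lies 7.1 kcal/mol over the calculated value.

That bare electronic energy is the start of a ladder of kinds of energy. Zero-point energy comes next, with a 1.2 kcal/mol barrier above the reactant at its lowest located minimum, in electronic energy with zero-point energy at ωB97M-V/def2-TZVP//B3LYP-D3(BJ)/def2-SVP in the gas phase. Then enthalpy enters, with a 1.1 kcal/mol barrier above the reactant at its lowest located minimum, in enthalpy at ωB97M-V/def2-TZVP//B3LYP-D3(BJ)/def2-SVP in the gas phase. The free energy of activation is the difference in free energy between the transition state and the reactant, the quantity that enters the rate of a step. This step carries a 1.2 kcal/mol barrier above the reactant at its lowest located minimum, in free energy (harmonic, 1 atm) at ωB97M-V/def2-TZVP//B3LYP-D3(BJ)/def2-SVP in the gas phase. Going from electronic energy to free energy (harmonic, 1 atm) at B3LYP-D3(BJ)/def2-SVP in the gas phase moves the barrier, counted from the reactant at its lowest located minimum, by 0.7 kcal/mol: the two values count as about the same. The treatment of the low modes brings a 1.2 kcal/mol barrier above the reactant at its lowest located minimum, in free energy (low modes after Grimme, 1 atm) at ωB97M-V/def2-TZVP//B3LYP-D3(BJ)/def2-SVP in the gas phase. The standard state comes last, with a 1.2 kcal/mol barrier above the reactant at its lowest located minimum, in free energy (low modes after Grimme, 1 M) at ωB97M-V/def2-TZVP//B3LYP-D3(BJ)/def2-SVP in the gas phase.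

Next, ask where the count starts. The reactant here is a single molecule, so no separated partners enter the count. The path does have a minimum of its own at the reactant end. From there the calculation reaches a 1.9 kcal/mol barrier above the minimum at the reactant end of the path, in electronic energy at ωB97M-V/def2-TZVP//B3LYP-D3(BJ)/def2-SVP in the gas phase.

Where does the step lead? The path ends with a reaction energy that comes to -62.2 kcal/mol between the minima at the two ends of the path, in electronic energy at ωB97M-V/def2-TZVP//B3LYP-D3(BJ)/def2-SVP in the gas phase. The two ends also show a reaction energy that comes to -61.1 kcal/mol between the minima at the two ends of the path, in electronic energy at B3LYP-D3(BJ)/def2-SVP in the gas phase. The separated molecules give a reaction energy that comes to -59.8 kcal/mol between the separate, relaxed molecules of the two sides, in electronic energy at ωB97M-V/def2-TZVP//B3LYP-D3(BJ)/def2-SVP in the gas phase. The blind forecast of -62.0 kcal/mol for the reaction energy in electronic energy between the separate, relaxed molecules of the two sides at ωB97M-V/def2-TZVP//B3LYP-D3(BJ)/def2-SVP in the gas phase lies 2.2 kcal/mol under the calculated value.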